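The question: when the furan `CO[c:2]1o[cH:7][cH:6][cH:9]1` adds across the carbon-oxygen double bond of the aldehyde `C1COC(C[CH:8]=[O:3])O1`, how high is the barrier on each of the four paths open to this pair, and what goes with it?

All four paths start from these two molecules and do the same kind of work. Each one joins the ring atoms C2 and C7 of the furan to the atoms C8 and O3 of the aldehyde, and at the transition state the reacting atoms form a ring of six atoms. In the furan, C2 carries the methoxy group, the ring oxygen stands between C2 and C7, and C6 and C9 complete the ring. In the aldehyde, C8 carries its hydrogen and a side chain: a methylene group and then a five-membered ring with two oxygens, which stays as drawn on every path. In all four products C6-C9 has risen to a double bond, C7-C6 and C9-C2 have dropped to single bonds, and C8-O3 has dropped to a single bond. The old ring oxygen remains as a bridge between C2 and C7.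

The paths part over which furan atom meets which aldehyde atom. The endo meta path runs `CO[c:2]1o[cH:7][cH:6][cH:9]1.C1COC(C[CH:8]=[O:3])O1>>CO[C@:2]12O[C@H:7]([CH:6]=[CH:9]1)[C@H:8](CC1OCCO1)[O:3]2`: C7-C8 and C2-O3 form, and C2 ends up bonded to three oxygens. The exo meta path makes the same two bonds by the other name and leads to `CO[C@]12C=C[C@H](O1)[C@H](CC1OCCO1)O2`. The endo ortho path runs `CO[c:2]1o[cH:7][cH:6][cH:9]1.C1COC(C[CH:8]=[O:3])O1>>CO[C@:2]12O[C@H:7]([CH:6]=[CH:9]1)[O:3][C@@H:8]2CC1OCCO1`: here C2-C8 and C7-O3 form, and C2 and C7 each end up bonded to two oxygens. The exo ortho path makes those two bonds and leads to `CO[C@@]12C=C[C@@H](O[C@@H]1CC1OCCO1)O2`.

Three things are open. How far have the new bonds come at each transition state? How high is each barrier? Does the name endo or exo matter within a pair?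

For the meta bonds, the optimised structures show C7-C8 at 1.83 Å and C2-O3 at 2.16 Å at the transition state of the endo meta path, and C7-C8 at 1.86 Å and C2-O3 at 2.15 Å at the transition state of the exo meta path. For the ortho bonds, they show C2-C8 at 1.93 Å and C7-O3 at 1.97 Å at the transition state of the exo ortho path, and C2-C8 at 1.89 Å and C7-O3 at 2.04 Å at the transition state of the endo ortho path.

To follow the new bonds by their electrons, note that by bond order is meant the Wiberg bond order in the IAO basis, at B3LYP-D3(BJ)/def2-SVP. For the meta pair, the two forming bonds have made 45% of their change in bond order on average at the transition state of the endo meta path, and the two forming bonds have made 45% of their change in bond order on average at the transition state of the exo meta path. For the ortho pair, the two forming bonds have made 50% of their change in bond order on average at the transition state of the exo ortho path, and the two forming bonds have made 49% of their change in bond order on average at the transition state of the endo ortho path.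

Now the energies. The setting, unless another is named: electronic energy, ωB97M-V/def2-TZVP//B3LYP-D3(BJ)/def2-SVP, the gas phase, with a barrier measured from the separated molecules. In the calculation, in rising order of the barrier in electronic energy above the separated molecules at ωB97M-V/def2-TZVP//B3LYP-D3(BJ)/def2-SVP in the gas phase: the exo meta path, 14.5 kcal/mol, and the endo meta path, 14.7 kcal/mol, about the same; the endo ortho path, 24.3 kcal/mol; the exo ortho path, 27.2 kcal/mol. Within the meta pair, the barrier in electronic energy above the separated molecules at ωB97M-V/def2-TZVP//B3LYP-D3(BJ)/def2-SVP in the gas phase of the endo meta path and that of the exo meta path lie 0.2 kcal/mol apart, which counts as about the same. The exo meta path and the endo meta path lie too close to name a winner. Between the meta and ortho pairs, the barrier in electronic energy above the separated molecules at ωB97M-V/def2-TZVP//B3LYP-D3(BJ)/def2-SVP in the gas phase of the exo meta path lies 9.8 kcal/mol below that of the endo ortho path. On the exo paths, the barrier in electronic energy above the separated molecules at ωB97M-V/def2-TZVP//B3LYP-D3(BJ)/def2-SVP in the gas phase of the exo ortho path lies 12.7 kcal/mol above that of the exo meta path.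

Which of the two new bonds has come further on each path? For the meta pair, at the transition state of the endo meta path, C2-O3 is less advanced than C7-C8, and at the transition state of the exo meta path, C2-O3 is less advanced than C7-C8. On the ortho side, C2-C8 is further along than C7-O3 at the transition state of the endo ortho path. How evenly do the two bonds form? In rising order of the synchronicity at the transition state: the endo meta path, 0.59, and the exo meta path, 0.60, about the same; the endo ortho path, 0.79; the exo ortho path, 0.85. And where on the way from the two molecules to the product does each saddle point stand? The transition state is central in all four paths.

Now the reaction energies. In rising order of the reaction energy in electronic energy between the separate, relaxed molecules of the two sides at ωB97M-V/def2-TZVP//B3LYP-D3(BJ)/def2-SVP in the gas phase: the exo meta path, -8.2 kcal/mol; the endo meta path, -7.0 kcal/mol; the exo ortho path, -3.0 kcal/mol, and the endo ortho path, -2.4 kcal/mol, about the same. Does the reaction energy go along with the barrier here? Among the four paths, in every pair that differs in both, the lower barrier in electronic energy above the separated molecules at ωB97M-V/def2-TZVP//B3LYP-D3(BJ)/def2-SVP in the gas phase goes with the lower reaction energy between the separate, relaxed molecules of the two sides; in one further pair the barrier differs though the reaction energy does not.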